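What bonds change in the step `COC[C:3]#[N+:5][N-:6][C:10]1=[C:8]([CH3:2])CCCC1>>COC/[CH:3]=[N:5]/[N:6]=[C:10]1/CCCC[C:8]1=[CH2:2]`, and what is its reaction energy?

The methyl group C2 stands on the ring carbon C8, the neighbouring ring carbon C10 carries the nitrogen N6, and the nitrile carbon C3 carries a methoxymethyl group. As drawn, from left to right, this step is a [1,6] shift of hydrogen from a methyl group, cis to the dipole on the far carbon of the vinyl group, to the nitrile carbon of an N-vinyl nitrile imine, giving an azine. This shift is one of two rival steps of this nitrile imine, and this calculation does not show it to beat the other, ring closure to a 4H-pyrazole.

The reactant is neutral overall, with a formal plus charge on N5 and a formal minus charge on N6. Its six-membered carbocycle holds one double bond, and the vinyl group of the dipole is that ring bond, C10 and C8. The product carries no formal charges: it is an azine whose ring bears an exocyclic methylene end. H2 passes from one end of the six-atom chain C2, C8, C10, N6, N5, C3 to the other. H2-C3 forms and H2-C2 breaks. C2, a methyl carbon in the reactant, is the methylene carbon of the product, with two hydrogens, and C2-C8 rises to a double bond. C8-C10 drops to a single bond. C10-N6 rises to a double bond. N5-C3, a triple bond in the reactant, is a double bond in the product, and C3 now bears the former H2.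

A single level serves throughout, B3LYP-D3(BJ)/def2-SVP in the gas phase, for geometries and harmonic frequencies too; the two reaction energies told here are taken between the reactant and the product, each at its lowest located minimum, as the product side's energy less the reactant side's; throughout this class one molecule becomes another. A correction of +0.3 kcal/mol leads from this step's reaction energy of -16.3 kcal/mol in electronic energy to -16.0 kcal/mol with zero-point energy. The correction is a change in zero-point energy, the energy that every vibration keeps even at absolute zero: as many molecules leave as entered, and what changes is how stiff the vibrations are. Leaving the class aside and counting all 17,607 computed steps in which one molecule becomes another, none larger than 26 non-hydrogen atoms, the corrections centre on a median of 0.0 kcal/mol, with four in five between -0.9 kcal/mol and +1.9 kcal/mol; a step of an unknown class can go by the rule by the count of molecules: its electronic reaction energy alone, with a margin of 1.9 kcal/mol. Taken by itself, this class has 99 counted steps with a median correction of +0.7 kcal/mol, and +0.3 kcal/mol to +1.0 kcal/mol holds four in five; the step told here stands at the lower end of that range. The class's rule gives a further step's reaction energy with zero-point energy as its electronic reaction energy plus 0.7 kcal/mol, and its margin is 0.4 kcal/mol, and at least four in five of the counted corrections lie that near the median; both margins are on the correction between the two kinds of energy, neither on the level's own error; 0.4 kcal/mol on a median correction of 0.7 kcal/mol: more than half: what the class adds for a further step is the direction of the correction more than a number. Worked on this step, the rule by the count of molecules keeps -16.3 kcal/mol; the calculation has -16.0 kcal/mol; the two lie 0.3 kcal/mol apart, inside the count's margin of 1.9 kcal/mol. Worked with the class's median, -16.3 kcal/mol plus 0.7 kcal/mol comes to -15.6 kcal/mol, which lies 0.4 kcal/mol from the computed -16.0 kcal/mol, inside the class's margin of 0.4 kcal/mol; on this step the rule by the count of molecules is the closer of the two. With the geometries unchanged, a better level, ωB97M-V/def2-TZVP, gives this step an electronic reaction energy of -23.5 kcal/mol.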